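`[Cl:5][C:7][Cl:9].COC(=O)OC(C)(C)[C:2]#[CH:4]>>COC(=O)OC(C)(C)[C:2]1=[CH:4][C:7]1([Cl:5])[Cl:9]`

`[Cl:5][C:7][Cl:9].CC(C)(c1ccc(Cl)cc1)[C:2]#[CH:4]>>CC(C)(c1ccc(Cl)cc1)[C:2]1=[CH:4][C:7]1([Cl:5])[Cl:9]`

Taken from left to right as drawn, each of the two reactions is an addition of a singlet carbene to an alkyne (a cyclopropene forms).

Both reactions have the same carbene on the left-hand side, in which C7 carries Cl5 and Cl9, and both have an alkyne with a terminal triple bond between C2 and C4, with the hydrogen on C4. In each, the left-hand side holds these two separate molecules and the right-hand side holds one molecule, the cyclopropene, with its three-membered ring. The right-hand side has two bonds that the left-hand side lacks, C7-C4 and C7-C2, and these close the ring. C2-C4, drawn as a triple bond on the left-hand side, is drawn as a double bond on the right-hand side. The one changed group hangs from the carbon attached to C2, which also bears two methyl groups. In the methoxycarbonyloxy member, that carbon is bonded to an oxygen atom of the methoxycarbonyloxy group, whose carbonyl carbon carries a methoxy group. In the 4-chlorophenyl member, that carbon is bonded directly to a ring carbon of the 4-chlorophenyl group, with the chlorine at the opposite end of the benzene ring. On both sides of each reaction, the changed group therefore stands on none of C2, C4 or C7: its point of attachment is next to C2, and the group lies further off from the atoms whose bonds change.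

The level B3LYP-D3(BJ)/def2-SVP and electronic energy are common to the four reaction energies; which member has the lower, that is the more negative, reaction energy is said only for differences above 1.0 kcal/mol; for both members the reaction energy is taken between the separate, relaxed molecules of the two sides, right-hand side less left-hand side; the structures of reactants and products were optimised once, in the gas phase, and both media use them.

The reaction energies in the gas phase are -75.6 kcal/mol (the methoxycarbonyloxy member) and -74.5 kcal/mol (the 4-chlorophenyl member); the difference comes to 1.1 kcal/mol, and the lower value belongs to the methoxycarbonyloxy member.

In a conductor-like polarizable continuum model of toluene the reaction energy of the methoxycarbonyloxy member is -74.9 kcal/mol and that of the 4-chlorophenyl member -74.3 kcal/mol, 0.6 kcal/mol from each other: no lower member is named.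

The 4-chlorophenyl member's reaction energy less the methoxycarbonyloxy member's equals the energy of an exchange on paper, in which the 4-chlorophenyl member's reaction runs forwards and the methoxycarbonyloxy member's backwards.

On going from the gas phase to the conductor-like model of toluene the reaction energy of the methoxycarbonyloxy member shifts by +0.7 kcal/mol, the one of the 4-chlorophenyl member by +0.2 kcal/mol; the difference was +1.1 kcal/mol and becomes +0.6 kcal/mol: a change of 0.5 kcal/mol.

The count for this class covers 249 pairs built from 147 reactions: 0.2 kcal/mol is the median size of a difference's change, 0.3 kcal/mol that of a reaction energy's shift; in eight pairs out of ten the change is 0.4 kcal/mol or less; for the 101 pairs that can be ranked in the gas phase, the ranking in the conductor-like model of toluene is the same in 82, reversed in none and too close to call in 19; the pairs counted for the class include this pair.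

Looking ahead to the next pair of this class, carry the difference in the gas phase over unchanged; eight times out of ten the difference in the conductor-like model of toluene lies within 0.4 kcal/mol of that; of the 101 ranked pairs the ranking survives in 82; for a single reaction energy the median shift is 0.3 kcal/mol: above a difference's 0.2 kcal/mol, yet under twice that; agreement between the two settings is counted; the accuracy of the continuum model is a separate matter.

Carried over unchanged, this pair's difference would be off by 0.5 kcal/mol, outside the 0.4 kcal/mol allowed; the methoxycarbonyloxy member lies lower in the gas phase, while in the conductor-like model of toluene no lower member can be named.

How often such an estimate holds was counted on some computed cases of the class; for further cases it may hold less often.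

With the geometries unchanged, a better level, ωB97M-V/def2-TZVP, gives gas-phase reaction energies of -69.2 kcal/mol for the methoxycarbonyloxy member and -68.4 kcal/mol for the 4-chlorophenyl member.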